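`CC[C@@H]1[C@@H](C)[C@H:9]2[C:7](=O)[O:6][C@@H:4]1[CH:8]=[CH:2]2`

The question is how high the barrier of this step is, and how far the quoted number depends on the level of theory and the medium.

In the reactant, C9 carries the lactone carbonyl carbon C7, and C4 carries the ring oxygen O6. C8 and C2, joined by a double bond, link C4 to C9. The ring carbon next to C9 bears a methyl group, and the ring carbon next to C4 bears an ethyl group. The reaction reads `CC[C@@H]1[C@@H](C)[C@H:9]2[C:7](=O)[O:6][C@@H:4]1[CH:8]=[CH:2]2>>O=[C:7]=[O:6].CC[C@@H]1[C@@H](C)[CH:9]=[CH:2][CH:8]=[CH:4]1`. C9-C7 and C4-O6 break, and C7 and O6 leave with the carbonyl oxygen as carbon dioxide. In the same step, C9-C2 and C8-C4 rise to double bonds, O6-C7 rises to a double bond, and C2-C8 drops to a single bond. As drawn, from left to right, this step is a retro-Diels-Alder loss of carbon dioxide from the bicyclic adduct of a 2-pyrone and an alkene.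

The forecaster reasoned that a step of this class would need strong heating. The forecaster judged that the ethyl and methyl groups would neither raise nor lower the barrier appreciably. The forecaster expected the products to lie below the reactant in electronic energy. It reasoned that carbon dioxide formation, relaxation of the bicyclic frame and conjugation in the diene would drive the reaction.

What follows is electronic energy at ωB97M-V/def2-TZVP on geometries from B3LYP-D3(BJ)/def2-SVP in the gas phase, with each barrier counted from the reactant at its lowest located minimum, wherever nothing else is named. The calculation gives a barrier of 38.8 kcal/mol in electronic energy above the reactant at its lowest located minimum at ωB97M-V/def2-TZVP//B3LYP-D3(BJ)/def2-SVP in the gas phase. The blind forecast of 33.0 kcal/mol for the barrier in electronic energy above the reactant at its lowest located minimum at ωB97M-V/def2-TZVP//B3LYP-D3(BJ)/def2-SVP in the gas phase proved 5.8 kcal/mol too low.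

The same saddle point can be quoted at other levels. Level after level on the same structures (the saddle point and the minima on both sides, from B3LYP-D3(BJ)/def2-SVP), the barrier in electronic energy above the reactant at its lowest located minimum in the gas phase reads 32.0 kcal/mol at B3LYP-D3(BJ)/def2-SVP, 31.1 kcal/mol at B3LYP-D3(BJ)/6-31G(d), 36.0 kcal/mol at ωB97X-D/6-311+G(d,p) and 38.8 kcal/mol at ωB97M-V/def2-TZVP. Two comparisons go back to the level of the geometries. With B3LYP-D3(BJ)/def2-SVP as the reference, B3LYP-D3(BJ)/6-31G(d)//B3LYP-D3(BJ)/def2-SVP moves the barrier, counted from the reactant at its lowest located minimum, by no more than 0.9 kcal/mol, in electronic energy in the gas phase: the two values count as about the same. With B3LYP-D3(BJ)/def2-SVP as the reference, ωB97X-D/6-311+G(d,p)//B3LYP-D3(BJ)/def2-SVP gives a barrier, counted from the reactant at its lowest located minimum, that is 4.0 kcal/mol higher, in electronic energy in the gas phase.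

One last variation of the barrier remains, and it comes in four forms. At B3LYP-D3(BJ)/def2-SVP, in electronic energy, a conductor-like polarizable continuum model of acetonitrile in place of the gas phase lowers the barrier, counted from the reactant at its lowest located minimum, by 2.3 kcal/mol. At B3LYP-D3(BJ)/def2-SVP, in electronic energy, the SMD (solvation model based on density) continuum model of acetonitrile in place of the gas phase lowers the barrier, counted from the reactant at its lowest located minimum, by 1.9 kcal/mol. Two more of these follow. At B3LYP-D3(BJ)/def2-SVP, in electronic energy, a conductor-like polarizable continuum model of toluene in place of the gas phase lowers the barrier, counted from the reactant at its lowest located minimum, by 1.1 kcal/mol. At B3LYP-D3(BJ)/def2-SVP, in electronic energy, the SMD (solvation model based on density) continuum model of toluene in place of the gas phase moves the barrier, counted from the reactant at its lowest located minimum, by 0.9 kcal/mol: the two values count as about the same.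

What remains is where the step leads. This step has a reaction energy that comes to -2.3 kcal/mol in electronic energy between the minima at the two ends of the path at ωB97M-V/def2-TZVP//B3LYP-D3(BJ)/def2-SVP in the gas phase. The same two minima show a reaction energy that comes to -5.4 kcal/mol in electronic energy between the minima at the two ends of the path at B3LYP-D3(BJ)/def2-SVP in the gas phase. The calculation adds a reaction energy that comes to 0.3 kcal/mol in electronic energy between the separate, relaxed molecules of the two sides at ωB97M-V/def2-TZVP//B3LYP-D3(BJ)/def2-SVP in the gas phase. The blind forecast of -15.0 kcal/mol for the reaction energy in electronic energy between the separate, relaxed molecules of the two sides at ωB97M-V/def2-TZVP//B3LYP-D3(BJ)/def2-SVP in the gas phase proved 15.3 kcal/mol too low.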